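In the reactant `O=C[CH2:4][C:1](=O)[CH3:2]` the ketone carbon C1 bears the methyl carbon C2 on one side and the methylene carbon C4 on the other. C4 in turn carries H4 and a formyl group. The products are `[CH4:2]` and `O=C[CH:4]=[C:1]=O`. Between the two drawings C2-C1 breaks, C4-H4 breaks and C2-H4 forms, while C1-C4 rises to a double bond. The reacting atoms C2, C1, C4 and H4 form a ring of four atoms at the transition state.

From the structures alone, the forecaster reasoned that breaking a carbon-carbon and a carbon-hydrogen bond in a four-centre arrangement would be costly. It reasoned that the hydrogen would have poor overlap in such a ring, and that the methyl carbon would receive it at an unfavourable geometry. The formyl group on C4 was expected to ease the release of H4 by taking up negative character on C4, and the forecaster thought that this help would not change the picture of a demanding step. The forecaster pictured the hydrogen nearer to C4 than to C2, since the breaking bond should be stretched only moderately while the forming one should remain long and weak. Counted in bond order, the forecaster expected the breaking C4-H4 to be further along than the forming C2-H4.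

Bond orders (Wiberg, IAO basis) and IAO charges are ours, at B3LYP-D3(BJ)/def2-SVP on the geometries of the data set of Grambow, Pattanaik and Green, as is any energy named at that level. The saddle point and the energies at ωB97X-D3/def2-TZVP are that set's own: enthalpies in the gas phase, each side as the set optimised it, the molecules of a side together as one complex. The set checked that the motion of the imaginary mode fits the bonds that change, and it reports no path followed down from the saddle point.

The first question is where H4 sits in the four-membered ring. The optimised saddle point has C2-H4 at 1.42 Å and C4-H4 at 1.55 Å and C2-C1 at 1.78 Å at the transition state. The forecast that the hydrogen would sit nearer to C4 than to C2 does not hold. For reference, the unperturbed bonds are C4-H4 measuring 1.09 Å in the reactant and C2-C1 measuring 1.50 Å. On the bond to the methyl carbon, the blind forecast of 1.50 Å for C2-H4 at the transition state is 0.08 Å longer than the calculated value and counts as a hit. For the bond that gives up the hydrogen: the forecast of 1.38 Å for C4-H4 is 0.17 Å shorter than the calculated value.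

How far has each bond come in terms of bond order? The analysis finds C2-H4 with a bond order of 0.29 and C4-H4 with a bond order of 0.26. The forecast that C4-H4 would be further along than C2-H4 at the transition state holds: C4-H4 is further along than C2-H4 at the transition state; by the shares of their change, 72% for C4-H4 and 30% for C2-H4. The carbon-carbon bond can be set beside these: C2-C1 has made 43% of its change in bond order, and at the transition state, C4-H4 is further along than C2-C1. The bond that becomes the ketene double bond appears as C1-C4 with a bond order of 1.28 at the transition state. Over the whole ring, the three forming and breaking bonds have made 48% of their change in bond order on average, and the transition state is central.

What charge does the hydrogen carry? The population analysis assigns 0.18 e on H4 in the reactant and 0.31 e on H4 at the transition state.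

The energies come next. The calculation gives a barrier of 81.3 kcal/mol above the reactant. As to its height, the blind forecast of 75.0 kcal/mol for the barrier lies 6.3 kcal/mol under the calculated value. The two sides differ by a 15.8 kcal/mol reaction energy. The back reaction, addition of methane to the ketene, faces a 65.5 kcal/mol reverse barrier above the products' complex.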